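The groups on and beside the reacting atoms can be read off the structures as drawn: `C/[N:3]=[N+:8](\C)[N-:2]C(=O)C(F)(F)F.CC(=O)O[CH:5]=[CH2:4]>>CC(=O)O[C@H:5]1[N:2](C(=O)C(F)(F)F)[N:8](C)[N:3](C)[CH2:4]1`. As drawn, from left to right, this step is a 1,3-dipolar cycloaddition of an azimine to an alkene. The azimine is an open chain of three nitrogen atoms. N3 carries a methyl group and is joined by a double bond to N8. N8 carries another methyl group and the formal positive charge, and a single bond links it to N2. N2 carries the formal negative charge and a trifluoroacetyl group: the carbonyl carbon of that group is bonded to N2, and the trifluoromethyl group stands on the carbonyl carbon. The two formal charges sit on adjacent atoms, and the molecule as a whole is neutral. The alkene partner is vinyl acetate. C5 carries one hydrogen and the acetoxy group, attached through its ester oxygen. C4 is a methylene end with two hydrogens and no other substituent. The labels fix the pairing of the ends: N3, the methyl-bearing end of the azimine, meets C4, and N2, the acylated end, meets C5. N3-C4 forms as a new bond, and N2-C5 forms as a new bond. N3-N8 drops to a single bond, and C4-C5 drops to a single bond. What is new in the product is a five-membered ring of three adjacent nitrogen atoms and two carbon atoms, free of formal charges, in which C5, a stereocentre as drawn, bears the acetoxy group next to the acylated N2. Geometries from B3LYP-D3(BJ)/def2-SVP; on them electronic energies in the gas phase, barriers from the separated molecules. From B3LYP-D3(BJ)/def2-SVP to ωB97M-V/def2-TZVP this step's barrier goes from 6.1 kcal/mol to 15.5 kcal/mol: by +9.4 kcal/mol. In its class, 154 steps computed alike, the same change comes to +7.6 kcal/mol in the median and to between +5.4 kcal/mol and +9.5 kcal/mol in eight of ten: this step lies inside that span. A next step of this class computed alike: its barrier at B3LYP-D3(BJ)/def2-SVP plus the class's median, give or take 2.2 kcal/mol, is what to expect at ωB97M-V/def2-TZVP: it held in eight of ten or more of these steps. Held against this step: the sum, 13.7 kcal/mol, lies 1.8 kcal/mol from the barrier at ωB97M-V/def2-TZVP, 15.5 kcal/mol: inside the allowance.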